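Bonds to make and break in `[CH3:5][OH:1].Fc1ccccc1[N:4]=[CH2:3]>>[CH2:5]=[O:1].Fc1ccccc1[NH:4][CH3:3]`: H5-C5 breaks and H5-C3 forms, which carries H5 from one carbon to the other. O1-H1 breaks and H1-N4 forms, which carries H1 from oxygen to nitrogen. Two molecules go in, two come out, and all four are neutral as drawn.

One partner is methanol: C5 bears H5 and two further hydrogens, and O1 bears H1. The other partner is an imine of formaldehyde with an aryl group on nitrogen. C3 is a methylene end with two hydrogens, double-bonded to N4, and N4 is bonded to a benzene ring of six carbons. A fluorine stands on the ring carbon next to the one bonded to N4.

On the alcohol side, C5-O1 rises to a double bond, which makes formaldehyde. On the imine side, C3-N4 drops to a single bond, which makes a secondary amine: C3 is now a methyl group with the former H5 as its third hydrogen, and N4 now bears the former H1.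

The numbers of 54 reactions of our own computing, each, as drawn, an uncatalysed transfer of two hydrogens from an alcohol to an imine, stand together on a card (a summary in numbers, counted over reactions of one class) of this reaction's class; these reactions all pair an alkanol, a primary alcohol, or a secondary alcohol with a methyl group on the carbinol carbon, with an imine of formaldehyde, an N-methyl aldimine of another aldehyde or an imine of acetone; each holds 7 to 11 non-hydrogen atoms in all. Energies are electronic energies at ωB97M-V/def2-TZVP//B3LYP-D3(BJ)/def2-SVP in the gas phase; a barrier counts from the separated molecules. The card's median barrier is 29.4 kcal/mol, and eight of ten of its barriers lie between 28.1 kcal/mol and 31.3 kcal/mol. Estimating each member by the median of all the others gives a mean absolute error of 1.0 kcal/mol, and 85% of the members come out within two kcal/mol. For this reaction, left out of the count, the card says 29.5 kcal/mol. For this reaction the calculation gives a barrier of 28.1 kcal/mol. Among the card's barriers this one lies at the lower edge of the span that holds eight of ten, within 0.1 kcal/mol of that end. By 1.4 kcal/mol the estimate is too high: a miss larger than the card's mean error, 1.0 kcal/mol. At the saddle point, for H5-C3 the card's middle eight tenths run from 1.51 Å to 1.54 Å, the card's estimate is 1.53 Å, the calculated length 1.51 Å; for H1-N4 the card's middle eight tenths run from 1.10 Å to 1.16 Å, the card's estimate is 1.14 Å, the calculated length 1.16 Å; for H5-C5 the card's middle eight tenths run from 1.26 Å to 1.29 Å, the card's estimate is 1.28 Å, the calculated length 1.28 Å; for O1-H1 the card's middle eight tenths run from 1.32 Å to 1.47 Å, the card's estimate is 1.38 Å, the calculated length 1.33 Å.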